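Take the reaction as drawn, `C[NH:5][O:6][CH3:4]>>C[NH+:5]([O-:6])[CH3:4]`, and read what sits on the labelled atoms of the left-hand side: N5 carries a hydrogen and an unlabelled methyl group, O6 is bonded to N5, and C4 is a methyl carbon on O6. The class of this step gathers steps that start from one molecule, drawn from two public data sets and recomputed alike, in each of which, as here, a carbon-nitrogen bond forms and a carbon-oxygen bond breaks. Of a structure only the changing bonds, and which of them have an atom in common, decide on membership; 10 non-hydrogen atoms is the largest member's size. What is the reactant, then? It is a hydroxylamine with one methyl group on nitrogen and one on oxygen, an open chain of four non-hydrogen atoms in which no atom bears a formal charge. Which atoms take part? Three: C4, O6 and N5, lying in a row with O6 in the middle. Now ask what has to change to get from left to right. C4 is bonded to O6 on one side of the arrow and to N5 on the other. The C4-O6 bond breaks and the C4-N5 bond forms in the same step. Where does C4 end up? On the neighbour of its old partner. And the product, `C[NH+:5]([CH3:4])[O-:6]`? It is an amine oxide whose new bond is C4-N5: N5 now bears two methyl groups and a hydrogen with a formal positive charge, and O6, with N5 as its one bonded atom, bears a formal negative charge. The two opposite formal charges stand on neighbouring atoms of one neutral molecule. Barriers from the minimum at the reactant end of the path, in electronic energy, in the gas phase, on geometries optimised at B3LYP-D3(BJ)/def2-SVP. 77.9 kcal/mol at B3LYP/def2-SVP, 77.2 kcal/mol at B3LYP-D3(BJ)/def2-SVP: this step's barrier moves by -0.7 kcal/mol between the two. Among the 120 steps of its class computed alike the median move is -0.8 kcal/mol; between -1.8 kcal/mol and -0.2 kcal/mol lie eight of ten: this step lies inside that span. A median move of -0.8 kcal/mol is less than the scatter around it: the allowance counts for more than the median; for a next step computed alike expect the barrier at B3LYP-D3(BJ)/def2-SVP within 1.0 kcal/mol of its barrier at B3LYP/def2-SVP plus the class's median: it held in eight of ten or more of these steps. If nothing is added, this step's barrier at B3LYP/def2-SVP is 0.7 kcal/mol off the one at B3LYP-D3(BJ)/def2-SVP; adding the median gives 77.1 kcal/mol and leaves 0.1 kcal/mol: within the allowance. This step is one of the 120 steps counted.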